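The question is what barrier the rearrangement of `[CH2:9]=[CH:10][CH2:8][O:4][c:11]1[cH:12][cH:3][c:13](-c2cccc(F)c2)[cH:1][cH:5]1` to `C=CC[C@H]1C=C(c2cccc(F)c2)C=CC1=O` has and what its transition state looks like.

The forecaster had the two structures, the bonds that change, the level, the medium and the question; it had no number of the calculation. In the reactant, a benzene ring of C13, C3, C12, C11, C5 and C1 carries O4 on C11. O4 bears an allyl chain of C8, C10 and C9, with its double bond between C10 and C9. A meta-fluorophenyl group stands on C13, opposite C11 in the ring. The drawn change is plain: C12-C9 forms and O4-C8 breaks. C11-O4 and C8-C10 each rise to a double bond, and C10-C9 drops to a single bond. Inside the ring, C12-C11 and C12-C3 drop to single bonds, while C3-C13 and C1-C5 rise to double bonds.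

The forecaster reasoned that the step would be a concerted Claisen shift of an allyl aryl ether. It thought the fluorophenyl group should leave the step essentially that of the parent allyl phenyl ether. The forecaster argued that giving up the benzene ring would cost more than the conjugation of the dienone would return. It expected the ordered cyclic transition state to add an entropy cost on top of that. The forecaster pictured a dissociative-leaning arrangement with the ring only partly changed. It expected the breaking carbon-oxygen bond to be stretched and the forming carbon-carbon bond to be still long. The forecaster expected the product to lie above the reactant in energy. It concluded that the transition state would be central.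

Now to the calculation. Unless something else is named, an energy here is a free energy (harmonic, 1 atm) at ωB97M-V/def2-TZVP on geometries from B3LYP-D3(BJ)/def2-SVP in the gas phase, and a barrier is counted from the minimum at the reactant end of the path. The barrier in free energy (harmonic, 1 atm) above the minimum at the reactant end of the path in the gas phase, always with the saddle point and the minima on both sides as optimised at B3LYP-D3(BJ)/def2-SVP, comes to 33.7 kcal/mol at B3LYP-D3(BJ)/def2-SVP, 31.9 kcal/mol at B3LYP-D3(BJ)/6-31G(d), 38.2 kcal/mol at ωB97X-D/6-311+G(d,p), 39.7 kcal/mol at ωB97X-D/def2-TZVP and 39.6 kcal/mol at ωB97M-V/def2-TZVP. The blind forecast of 33.5 kcal/mol for the barrier in free energy (harmonic, 1 atm) above the minimum at the reactant end of the path at ωB97M-V/def2-TZVP//B3LYP-D3(BJ)/def2-SVP in the gas phase came out 6.1 kcal/mol too low. Across the whole step the calculation has a 10.2 kcal/mol reaction energy in free energy (harmonic, 1 atm) between the minima at the two ends of the path at ωB97M-V/def2-TZVP//B3LYP-D3(BJ)/def2-SVP in the gas phase.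

The optimised saddle point is a chair, with C12, C11, O4, C8, C10 and C9 in its six-membered ring. It has a single imaginary frequency of 367i cm-1. C12-C9 makes up 51% of the stretching of the two forming and breaking bonds in the imaginary mode, and O4-C8 makes up 49% of the stretching of the two forming and breaking bonds in the imaginary mode.

On the carbon-carbon side, the finished bond has a C12-C9 distance of 1.57 Å at the product end of the path, and the saddle point has a C12-C9 distance of 2.21 Å at the transition state. The forecast of 2.20 Å for C12-C9 came out 0.01 Å too short, which counts as a hit. On the carbon-oxygen side, the path starts from an O4-C8 distance of 1.42 Å at the reactant end of the path and passes through an O4-C8 distance of 2.15 Å at the transition state. The forecast of 1.92 Å for O4-C8 came out 0.23 Å too short.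

How far have the bonds come? The bond orders are of Wiberg's kind, in the IAO basis and the charges are IAO charges, at B3LYP-D3(BJ)/def2-SVP. On O4 there is a charge of -0.33 e on O4 at the reactant end of the path, and the saddle point shows a charge of -0.45 e on O4 at the transition state. C8 has a charge of -0.04 e on C8 at the reactant end of the path, and the saddle point shows a charge of -0.15 e on C8 at the transition state. The two bonds at the centre of the step show a C12-C9 bond order of 0.36 and an O4-C8 bond order of 0.28. Along the chain from C11 to C9, the saddle point has a C11-O4 bond order of 1.46, a C8-C10 bond order of 1.52 and a C10-C9 bond order of 1.42. The ring carbons have a C12-C11 bond order of 1.16, a C12-C3 bond order of 1.28 and a C3-C13 bond order of 1.51. Across the ring stands a C1-C5 bond order of 1.62.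

The path has a single stage. C12-C9 stands at 39% of its change in bond order at the transition state, and O4-C8 stands at 71% of its change in bond order. Along the path C12-C9 lags behind O4-C8. On average the two forming and breaking bonds stand at 55% of their change in bond order at the transition state. The step has a synchronicity of 0.71 at the transition state. The blind forecast that the transition state would be central holds: the saddle point is central.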